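`CC[O:4][C@:2]1(COC(C)=O)[N:8]=[N:3]1`

C2-N8 and C2-N3 are the bonds at stake in `CC[O:4][C@:2]1(COC(C)=O)[N:8]=[N:3]1>>CC[O:4][C:2]COC(C)=O.[N:8]#[N:3]`. As drawn, from left to right, this step is a loss of dinitrogen from a diazirine to a carbene. The reactant, `CC[O:4][C:2]1(COC(C)=O)[N:8]=[N:3]1`, is one molecule with a three-membered ring of C2, N8 and N3, and a double bond is drawn between the two nitrogen atoms. C2-N8 and C2-N3 are single bonds, both share the atom C2, and both are gone on the product side. Their other ends, N8 and N3, are bonded to each other, so the ring opens and the nitrogen pair becomes a molecule of its own, dinitrogen, `[N:8]#[N:3]`. In that molecule N8-N3 rises to a triple bond. No bond between a new pair of atoms is drawn on the product side. Outside the ring, C2 bears an ethoxy group through O4 and a methylene group carrying an acetate ester. N8 and N3 bear no substituent. The other product, `CC[O:4][C:2]COC(C)=O`, is the carbene, and its carbon C2 has two bonds in place of the four it has in the reactant. Every atom on both sides is drawn without a formal charge. One molecule stands on the left of the arrow and two stand on the right. Both reaction energies are differences between the separate, relaxed molecules of the two sides, product side less reactant side; in this class one molecule becomes two; everything here is at B3LYP-D3(BJ)/def2-SVP in the gas phase, the geometries and harmonic frequencies too. For this step the calculation gives a reaction energy of 4.6 kcal/mol in electronic energy and of 0.9 kcal/mol with zero-point energy: its correction is -3.7 kcal/mol. The correction is a change in zero-point energy, the energy that every vibration keeps even at absolute zero: two molecules made from one have fewer vibrations together than the one had. Across all classes, over 8,144 computed steps in which one molecule becomes two (none larger than 24 non-hydrogen atoms), the middle one of the corrections is -3.8 kcal/mol; four in five stay between -5.0 kcal/mol and -2.4 kcal/mol; where no class is known, take 3.8 kcal/mol off the electronic reaction energy and keep a margin of 1.4 kcal/mol. -4.1 kcal/mol is the median correction of 107 counted steps of this one class; four in five of them lie from -4.4 kcal/mol to -3.2 kcal/mol; the step told here stands inside that range. On a further step of the class the estimate of the reaction energy with zero-point energy is its electronic reaction energy less 4.1 kcal/mol, give or take 0.9 kcal/mol (how far that range reaches from its median); a margin here is on the correction alone, not on the reaction energy's own accuracy. For this step the count of molecules alone leads to 0.8 kcal/mol, the calculation to 0.9 kcal/mol: a gap of 0.1 kcal/mol, inside the count's margin of 1.4 kcal/mol. The class's rule, worked likewise: 4.6 kcal/mol less 4.1 kcal/mol gives 0.5 kcal/mol, 0.4 kcal/mol from the computed 0.9 kcal/mol, inside the class's margin of 0.9 kcal/mol; here the coarser rule comes nearer. On the same geometries the more reliable ωB97M-V/def2-TZVP gives this step an electronic reaction energy of +0.5 kcal/mol. With zero-point energy that makes -3.2 kcal/mol, which is downhill, not uphill.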